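All a forecaster could see here was the drawing of the molecule and the two bonds marked to break; nothing of the calculation was in view, neither an energy nor a distance. The step as drawn is `N#C[C:1]1=[C:5](c2ccc(Cl)cc2)[C@H:7]2O[C@@H:8]1[CH:6]=[CH:4]2>>N#C[c:1]1[c:5](-c2ccc(Cl)cc2)[cH:7]o[cH:8]1.[CH:4]#[CH:6]`. As drawn, from left to right, this step is a retro-Diels-Alder loss of an alkyne from a 7-oxanorbornadiene to a furan.

Take the reactant, `N#C[C:1]1=[C:5](c2ccc(Cl)cc2)[C@@H:7]2[CH:4]=[CH:6][C@H:8]1O2`, the way a synthetic chemist reads a drawing. The skeleton is a six-membered carbon ring spanned by an oxygen bridge. That oxygen joins C7 and C8. C7 also carries C5 and C4, and C8 also carries C1 and C6. C1 and C5 share one double bond, with the cyano group on C1 and the para-chlorophenyl group on C5; C4 and C6 share the other. Cut the two bonds C7-C4 and C8-C6 and the C4 and C6 pair leaves as `[CH:4]#[CH:6]`, while C1, C5, C7, the oxygen and C8 remain as the ring of `N#C[c:1]1[cH:8]o[cH:7][c:5]1-c1ccc(Cl)cc1`. Reading the drawings across, C6-C4 rises to a triple bond, C7-C5 and C1-C8 each rise to a double bond, and C5-C1 drops to a single bond.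

From these structures the forecaster reasoned that both bonds should go in one move. It reasoned that the symmetry of the bridge should make the two bonds stretch in step to about one length, still clearly interacting at the saddle point. The forecaster reasoned that the forming furan ring should strongly favour the product side. That pull was expected to place the transition state before the midpoint of the path. The forecaster judged the alkyne a poor fragment to expel, and that should make the barrier harder to climb; it argued that the forming furan should make the climb easier again than in an all-carbon case.

Now for the distances. The calculation starts from C7-C4 measuring 1.55 Å at the reactant end of the path and C8-C6 measuring 1.55 Å. Next comes C7-C4 measuring 2.19 Å at the transition state. The forecast of 2.15 Å for C7-C4 came out 0.04 Å too short, which counts as a hit. The other breaking bond shows C8-C6 measuring 2.14 Å. The forecast of 2.15 Å for C8-C6 came out 0.01 Å too long, which counts as a hit. Set side by side, C7-C4 at the transition state, 2.19 Å, is longer than C8-C6, 2.14 Å.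

What does it take to get the molecule up to that structure? The level is ωB97M-V/def2-TZVP//B3LYP-D3(BJ)/def2-SVP in the gas phase and the energies are given in electronic energy, unless something else is named; a barrier is counted from the minimum at the reactant end of the path. The step costs a 43.5 kcal/mol barrier in electronic energy above the minimum at the reactant end of the path at ωB97M-V/def2-TZVP//B3LYP-D3(BJ)/def2-SVP in the gas phase. The blind forecast of 36.0 kcal/mol for the barrier in electronic energy above the minimum at the reactant end of the path at ωB97M-V/def2-TZVP//B3LYP-D3(BJ)/def2-SVP in the gas phase came out 7.5 kcal/mol too low. The furan and the alkyne, set against the bicyclic reactant, give a reaction energy in electronic energy between the minima at the two ends of the path at ωB97M-V/def2-TZVP//B3LYP-D3(BJ)/def2-SVP in the gas phase that comes to 15.3 kcal/mol. In electronic energy at this level, the forecast that the product side would be strongly favoured does not hold: the step is uphill.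

That leaves the question of how far the molecule has travelled when it stands at the top. The charges are IAO charges and the bond orders are of Wiberg's kind, in the IAO basis, at B3LYP-D3(BJ)/def2-SVP. For the two bonds on their way out, the calculation reports a bond order of 0.37 for C7-C4 at the transition state and a bond order of 0.40 for C8-C6. The bonds of the forming furan ring come in with a bond order of 1.29 for C7-C5, a bond order of 1.25 for C1-C8 and a bond order of 1.38 for C5-C1. The leaving alkyne unit has a bond order of 2.50 for C6-C4. C7-C4 has made 62% of its change in bond order, and C8-C6 has made 59% of its change in bond order. The two breaking bonds have made 61% of their change in bond order on average. C7-C4 and C8-C6 are about equally far along at the transition state, with a synchronicity of 0.98 at the transition state. The path runs in one stage. For the position along the path, the blind forecast that the transition state would be early does not hold: the transition state is late.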